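Which bonds have to be made in `O=[C:8]=[CH:3]F.c1ccc(CC[CH:4]=[O:7])cc1>>O=[C:8]1[C@H:3](F)[C@@H:4](CCc2ccccc2)[O:7]1`, and what becomes of its barrier between two kinds of calculation?

Two bonds have to be made, C3-C4 and C8-O7, while C3-C8 drops to a single bond and C4-O7 drops to a single bond. The step drawn here, read from left to right, is a [2+2] cycloaddition of a ketene with a carbonyl compound to a beta-lactone.

Let us take the partners one at a time. The ketene, `O=[C:8]=[CH:3]F`, is a short chain: an unlabelled oxygen is double-bonded to C8, and C8 is double-bonded to C3. C3 bears one fluorine and one hydrogen, and C8 bears neither. The aldehyde, `c1ccc(CC[CH:4]=[O:7])cc1`, has its carbonyl group at C4 and O7. C4 bears one hydrogen and a chain of two methylene groups that ends in a phenyl ring. None of the atoms of that chain or of the phenyl ring carries a label, and all of them stay as drawn.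

Now pair the atoms up. The carbonyl carbon of the aldehyde, C4, is joined to the fluorine-bearing carbon of the ketene, C3. The aldehyde oxygen, O7, is joined to the carbonyl carbon of the ketene, C8.

What is new in the product, `O=[C:8]1[C@H:3](F)[C@@H:4](CCc2ccccc2)[O:7]1`, is a four-membered ring that runs C3, C4, O7, C8 and back to C3. On this ring C8 bears the unlabelled oxygen as a carbonyl group, C3 bears the fluorine and a hydrogen, and C4 bears a hydrogen and the chain with the phenyl ring. C3 and C4 are both stereocentres as drawn.

Barriers from the separated molecules, in electronic energy, in the gas phase, on geometries optimised at B3LYP-D3(BJ)/def2-SVP. -7.4 kcal/mol: by so much this step's barrier moves from B3LYP/def2-SVP, 13.9 kcal/mol, to B3LYP-D3(BJ)/def2-SVP, 6.5 kcal/mol. Over 357 steps of the class, computed alike, that change has a median of -5.8 kcal/mol; its middle eight tenths run from -7.6 kcal/mol to -4.4 kcal/mol: this step lies inside that span. A next step of this class computed alike: its barrier at B3LYP/def2-SVP plus the class's median, give or take 1.8 kcal/mol, is what to expect at B3LYP-D3(BJ)/def2-SVP: it held in eight of ten or more of these steps. Tried on this step: 8.1 kcal/mol expected, 6.5 kcal/mol found at B3LYP-D3(BJ)/def2-SVP: off by 1.6 kcal/mol, inside the allowance.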